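Two bonds have to break in the step `CC(C)[C@@H]1[C@@H](C)[C@H:8]2[C:7](=O)[O:5][C@@H:1]1[CH:4]=[CH:6]2>>O=[C:7]=[O:5].CC(C)[C@@H]1[C@@H](C)[CH:8]=[CH:6][CH:4]=[CH:1]1`: C8-C7 and C1-O5. The step drawn here, read from left to right, is a retro-Diels-Alder loss of carbon dioxide from the bicyclic adduct of a 2-pyrone and an alkene.

The reactant, `CC(C)[C@@H]1[C@@H](C)[C@@H]2C=C[C@H]1OC2=O`, is a bicycle with two bridgehead carbons joined by three bridges of two atoms each. One bridge is a cyclic ester, one is a two-carbon unit with a double bond, and one is a saturated two-carbon unit that carries both alkyl substituents.

C1 and C8 are the bridgehead atoms. C1 carries one hydrogen and is bonded to O5, to C4 and to the ring carbon that bears the isopropyl group. C8 carries one hydrogen and is bonded to C7, to C6 and to the ring carbon that bears the methyl group. Those two substituted carbons are bonded to each other, and each also carries one hydrogen. In the ester bridge, C7 is the carbonyl carbon and O5 is the ring oxygen, bonded to C1. In the unsaturated bridge, C4 is bonded to C1 and C6 to C8, and each of these two atoms carries one hydrogen and no other group. The two breaking bonds differ in kind: C8-C7 joins carbon to carbon, and C1-O5 joins carbon to oxygen.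

Cutting C8-C7 and C1-O5 releases the whole ester bridge as one molecule, `O=[C:7]=[O:5]`, in which C7 carries two oxygens. O5-C7 rises to a double bond there. The remaining atoms make up `CC(C)[C@H]1[CH:1]=[CH:4][CH:6]=[CH:8][C@@H]1C`, a hydrocarbon whose six-membered carbon ring holds two double bonds joined through a single bond. In this ring C8-C6 rises to a double bond, C4-C1 rises to a double bond, and C6-C4 drops to a single bond. C1 and C8 each keep their one hydrogen and become alkene carbons. The isopropyl group and the methyl group stay on their ring carbons, and no bond to either of those carbons is made or broken in the step as drawn. Each of the two double bonds of the product therefore ends at an atom next to a substituted ring carbon.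

How far have C8-C7 and C1-O5 come at the saddle point, and where does that place this step among others of its class?

Counted from the minimum at the reactant end of the path, the energies are electronic, at B3LYP-D3(BJ)/def2-SVP in the gas phase; how far a bond has come is measured by the share made of its change in Wiberg bond order from end to end of the path. 30.7 kcal/mol is the barrier, -6.6 kcal/mol the reaction energy. At the saddle point C8-C7 measures 1.77 Å (bond order 0.60) and C1-O5 measures 2.21 Å (bond order 0.26). There the two breaking bonds have come 54% of their way on the mean; in its class, 246 steps computed alike, the median is 54% and eight of ten lie between 53% and 55%: this step lies at that median. Cut in two at their median reaction energy, -9.5 kcal/mol, these steps stand so: the more downhill half has its saddle points at a median of 54%, the other half at 54%: within a point of each other: in this class the two halves do not part; this step is of the less downhill half. Beside two other classes computed alike, from the most downhill on, each with its median reaction energy and the median of how far the bonds have come at its saddle points: a reduction of a carbonyl group by a borane (hydride from boron to carbon), 156 steps: -41.2 kcal/mol, 31%; this step's class, 246 steps: -9.5 kcal/mol, 54%; a 1,3-dipolar cycloaddition of nitrous oxide to an alkene, 79 steps: +0.9 kcal/mol, 42%. Of every 100 steps of this step's class 0 have the bond in C8-C7's place further along at the saddle point, 100 the one in C1-O5's place, and in 0 the two are level or no call can be made; in this step C1-O5 is the further along. In this step's class the bonds have come within one point of the class's median in eight of ten or more of the steps: so much to allow for on a next step of the class. At the more reliable ωB97M-V/def2-TZVP the median reaction energy for the 1,3-dipolar cycloaddition of nitrous oxide to an alkene would be about -5 kcal/mol in place of +0.9 kcal/mol, so over half of the steps counted for it are downhill, not uphill.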